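How high is the barrier on each of the ways this methoxy diene and this aldehyde can join, and what do their transition states look like?

Let us begin with what the drawings show. The diene `CO/[CH:8]=[CH:9]/[CH:2]=[CH2:1]` is a chain of four carbons: C8, C9, C2 and C1. The methoxy group is bonded to C8, and C1 is a bare methylene end. The dienophile `O=C/[CH:6]=[CH:7]/C(F)(F)F` has its double bond between C6 and C7. The aldehyde group is bonded to C6 and the trifluoromethyl group to C7.

Each end of the diene must bond to one alkene carbon, and there are two ways to do that. In the meta pairing, drawn out in `CO/[CH:8]=[CH:9]/[CH:2]=[CH2:1].O=C/[CH:6]=[CH:7]/C(F)(F)F>>CO[C@H:8]1[CH:9]=[CH:2][CH2:1][C@@H:6](C=O)[C@@H:7]1C(F)(F)F`, C1-C6 forms and C8-C7 forms. In the ortho pairing, drawn out in `CO/[CH:8]=[CH:9]/[CH:2]=[CH2:1].O=C/[CH:6]=[CH:7]/C(F)(F)F>>CO[C@@H:8]1[CH:9]=[CH:2][CH2:1][C@H:7](C(F)(F)F)[C@H:6]1C=O`, C1-C7 forms and C8-C6 forms. In both pairings C2-C9 rises to a double bond, while C1-C2, C9-C8 and C6-C7 each drop to a single bond. Each pairing comes in an endo and an exo shape with the same bonds. That gives four paths: endo meta, exo ortho, endo ortho and exo meta.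

What could one foresee from the structures alone? The forecaster reasoned that the methoxy group would make C1 the most nucleophilic carbon of the diene. It reasoned that the aldehyde group would make C7 the most electrophilic carbon of the dienophile. The forecaster argued that the ortho pairing would match these two polarities, while the meta pairing should mismatch them. The meta pairing should also bring the trifluoromethyl group next to the methoxy-bearing C8. The endo shape should let the aldehyde group interact with the developing pi system, and it should push the trifluoromethyl group outward. The exo shape should tuck the trifluoromethyl group under the diene. The forecaster judged that the regiochemical preference would outweigh the endo preference, and it expected that both ortho paths would lie below both meta paths.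

What follows is electronic energy at ωB97M-V/def2-TZVP on geometries from B3LYP-D3(BJ)/def2-SVP in the gas phase wherever nothing else is named, with each barrier counted from the separated molecules. As to the sequence of the four paths, the blind forecast that the barriers would rise in the order the endo ortho path, the exo ortho path, the endo meta path and the exo meta path holds as far as the calculation tells them apart: in rising order of the barrier in electronic energy above the separated molecules at ωB97M-V/def2-TZVP//B3LYP-D3(BJ)/def2-SVP in the gas phase: the endo ortho path, 11.3 kcal/mol, and the exo ortho path, 12.1 kcal/mol, about the same; the endo meta path, 15.3 kcal/mol, and the exo meta path, 15.5 kcal/mol, about the same.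

Now the two ortho paths side by side: the barrier in electronic energy above the separated molecules at ωB97M-V/def2-TZVP//B3LYP-D3(BJ)/def2-SVP in the gas phase of the endo ortho path and that of the exo ortho path lie 0.8 kcal/mol apart, which counts as about the same. The endo ortho path and the exo ortho path lie too close to name a winner. Across the pairings, the barrier in electronic energy above the separated molecules at ωB97M-V/def2-TZVP//B3LYP-D3(BJ)/def2-SVP in the gas phase of the endo ortho path lies 4.0 kcal/mol below that of the endo meta path. Set beside the exo meta path, the barrier in electronic energy above the separated molecules at ωB97M-V/def2-TZVP//B3LYP-D3(BJ)/def2-SVP in the gas phase of the endo ortho path lies 4.2 kcal/mol below that of the exo meta path. The series as a whole spans a range of 4.2 kcal/mol between the lowest and the highest value of the barrier in electronic energy above the separated molecules at ωB97M-V/def2-TZVP//B3LYP-D3(BJ)/def2-SVP in the gas phase in the series.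

What do the transition states themselves look like? The charges are IAO charges and the bond orders are of Wiberg's kind, in the IAO basis, at B3LYP-D3(BJ)/def2-SVP. In each case the reacting atoms form a ring of six atoms, with the aldehyde's carbonyl group s-cis to the C6-C7 double bond, and the transition state is early in all four paths.

Begin with the endo meta path. On average the two forming bonds stand at 36% of their change in bond order at the transition state of the endo meta path, and C8-C7 and C1-C6 are about equally far along at the transition state of the endo meta path. The charges on its two alkene carbons come to -0.16 e on C6 at the transition state of the endo meta path and -0.22 e on C7. Its product `CO[C@H]1C=CC[C@@H](C=O)[C@@H]1C(F)(F)F` comes with a reaction energy of -43.3 kcal/mol in electronic energy between the separate, relaxed molecules of the two sides at ωB97M-V/def2-TZVP//B3LYP-D3(BJ)/def2-SVP in the gas phase on the endo meta path.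

Turn to the exo ortho path. On average the two forming bonds stand at 30% of their change in bond order at the transition state of the exo ortho path, and at the transition state of the exo ortho path, C1-C7 is further along than C8-C6. The charges on its alkene carbons come to -0.14 e on C7 at the transition state of the exo ortho path and -0.24 e on C6. Its product `CO[C@@H]1C=CC[C@H](C(F)(F)F)[C@H]1C=O` comes with a reaction energy of -43.5 kcal/mol in electronic energy between the separate, relaxed molecules of the two sides at ωB97M-V/def2-TZVP//B3LYP-D3(BJ)/def2-SVP in the gas phase on the exo ortho path.

Now the endo ortho path. On average the two forming bonds stand at 30% of their change in bond order at the transition state of the endo ortho path, and at the transition state of the endo ortho path, C1-C7 is further along than C8-C6. Its alkene carbons carry charges of -0.15 e on C7 at the transition state of the endo ortho path and -0.22 e on C6. Its product `CO[C@H]1C=CC[C@H](C(F)(F)F)[C@H]1C=O` comes with a reaction energy of -44.1 kcal/mol in electronic energy between the separate, relaxed molecules of the two sides at ωB97M-V/def2-TZVP//B3LYP-D3(BJ)/def2-SVP in the gas phase on the endo ortho path.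

That leaves the exo meta path. On average the two forming bonds stand at 35% of their change in bond order at the transition state of the exo meta path, and at the transition state of the exo meta path, C8-C7 and C1-C6 are about equally far along. Its alkene carbons carry charges of -0.18 e on C6 at the transition state of the exo meta path and -0.20 e on C7. Its product `CO[C@@H]1C=CC[C@@H](C=O)[C@@H]1C(F)(F)F` comes with a reaction energy of -42.3 kcal/mol in electronic energy between the separate, relaxed molecules of the two sides at ωB97M-V/def2-TZVP//B3LYP-D3(BJ)/def2-SVP in the gas phase on the exo meta path.

How evenly do the two new bonds grow across the series? In rising order of the synchronicity at the transition state: the endo ortho path, 0.49, and the exo ortho path, 0.51, about the same; the exo meta path, 0.95, and the endo meta path, 0.98, about the same.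

One last look, with the energies of the level that supplied the geometries. Here we have a barrier on the endo meta path of 7.8 kcal/mol in electronic energy above the separated molecules at B3LYP-D3(BJ)/def2-SVP in the gas phase. Alongside it stands a barrier on the exo ortho path of 3.7 kcal/mol in electronic energy above the separated molecules at B3LYP-D3(BJ)/def2-SVP in the gas phase. Then comes a barrier on the endo ortho path of 3.2 kcal/mol in electronic energy above the separated molecules at B3LYP-D3(BJ)/def2-SVP in the gas phase. The fourth entry is a barrier on the exo meta path of 7.7 kcal/mol in electronic energy above the separated molecules at B3LYP-D3(BJ)/def2-SVP in the gas phase.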